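`C/[C:2](=[CH:9]/[C:4](c1ccoc1)=[O:3])[O:8][SiH:1](C)C>>C[C:2](/[CH:9]=[C:4](/c1ccoc1)[O:3][SiH:1](C)C)=[O:8]`

`COC[C:4](=[O:3])/[CH:9]=[C:2](/C)[O:8][SiH:1](C)C>>COC/[C:4]([O:3][SiH:1](C)C)=[CH:9]/[C:2](C)=[O:8]`

As drawn, from left to right, either reaction is a 1,5-shift of a silyl group between the two oxygens of a silyl enol ether of a 1,3-dicarbonyl compound.

What stays the same in the 3-furyl member and the methoxymethyl member is a chain of five heavy atoms with silicon at its end: Si1 carries two methyl groups and one hydrogen and is bonded to O8. O8 is bonded to C2, which also carries a methyl group and is double-bonded to C9. C9 bears one hydrogen and is bonded to C4, the carbon of a ketone whose oxygen is O3. Each reactant is thus a silyl enol ether at the O8 end and a ketone at the O3 end. In both reactions the O3-Si1 bond forms and the O8-Si1 bond breaks. As drawn, C4-C9 and C2-O8 each rise to a double bond, while O3-C4 and C9-C2 each drop to a single bond. The one group that is changed stands on C4, an atom directly bonded to O3, which receives the silyl group. The 3-furyl group is a five-membered ring of four carbons and one oxygen. The methoxymethyl group is a methylene carbon carrying a methoxy group. Each product is a silyl enol ether at the O3 end and a methyl ketone at the O8 end.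

For either member a barrier is the height above the reactant at its lowest located minimum; the kind of energy and the medium stay the same throughout: electronic energy, in the gas phase; a gap is called only where it is larger than 1.0 kcal/mol; one set of geometries, from B3LYP-D3(BJ)/def2-SVP, serves both levels.

The 3-furyl member's barrier stands at 7.0 kcal/mol and the methoxymethyl member's at 8.1 kcal/mol at M06-2X/def2-TZVP: the two lie 1.1 kcal/mol apart, and the 3-furyl member has the lower barrier.

The 3-furyl member comes to a barrier of 5.9 kcal/mol at ωB97M-V/def2-TZVP, the methoxymethyl member to one of 6.7 kcal/mol: the two lie 0.8 kcal/mol apart, too close to call.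

With the change of level the 3-furyl member's barrier moves by -1.1 kcal/mol and the methoxymethyl member's by -1.4 kcal/mol; the gap, the methoxymethyl member's barrier less the 3-furyl member's, goes from +1.1 kcal/mol to +0.8 kcal/mol: a move of 0.3 kcal/mol.

Across 42 counted pairs of 51 reactions in this class, a single barrier moves by a median of 1.4 kcal/mol, the gap of a pair by a median of 0.2 kcal/mol, signs left aside; eight of ten gaps keep within 0.5 kcal/mol; the order that is called at M06-2X/def2-TZVP, in 22 pairs, stands at ωB97M-V/def2-TZVP in 16, is turned round in none and is too close to call in 6; this pair is one of those counted.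

Should a further pair of this class come up, what the gap is at M06-2X/def2-TZVP serves as the estimate at ωB97M-V/def2-TZVP, and 0.5 kcal/mol is what eight of ten keep within; the barriers themselves move at least twice as far: 1.4 kcal/mol in the median against 0.2 kcal/mol; the 0.5 kcal/mol comes from the spread of the gaps' moves and holds nothing of the error of either level.

Worked on this pair: a move of 0.3 kcal/mol, within the 0.5 kcal/mol that eight of ten keep; and the order that is called at M06-2X/def2-TZVP cannot be called at ωB97M-V/def2-TZVP.

How often such an estimate holds was counted on some computed cases of the class; for further cases it may hold less often.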